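`C[C:10]([CH3:3])=[CH:5][CH-:4][N+:1]#[C:9]c1ccc(F)cc1`

You have a fluorophenyl ring on C9 and two methyl groups on C10, one of them the carbon C3, in this reaction as drawn: `C[C:10]([CH3:3])=[CH:5][CH-:4][N+:1]#[C:9]c1ccc(F)cc1>>C[C:10](=[CH2:3])/[CH:5]=[CH:4]\[N:1]=[CH:9]\c1ccc(F)cc1`. As drawn, from left to right, this step is a [1,6] shift of hydrogen from a methyl group, cis to the dipole on the far carbon of the vinyl group, to the nitrile carbon of a C-vinyl nitrile ylide, giving a 2-azatriene. Which atoms carry the formal charges? In the ylide you find a negative charge on C4 and a positive charge on N1, and N1 is triply bonded to C9, which carries the ring, with fluorine para to it. Where does the hydrogen start out? H3 is bonded to C3, C3 is bonded to C10, and C10 is joined by a double bond to C5, which is bonded to C4. Which bonds change? H3-C3 breaks and H3-C9 forms. C3-C10 rises to a double bond, C10-C5 drops to a single bond, and C5-C4 rises to a double bond. What is new in the product? The formal charges are gone, C3 is a methylene end, and C9 bears the former H3 beside its ring, with a double bond to nitrogen. The geometries come from B3LYP-D3(BJ)/def2-SVP; the barriers, electronic energies in the gas phase, count from the reactant at its lowest located minimum. Between M06-2X/def2-TZVP and ωB97M-V/def2-TZVP this step's barrier moves by -1.2 kcal/mol: from 16.6 kcal/mol to 15.4 kcal/mol. Its class, 166 steps computed alike, has a median of -1.0 kcal/mol for that change, with eight of ten from -1.5 kcal/mol to -0.7 kcal/mol: this step lies inside that span. For a next step computed alike expect the barrier at ωB97M-V/def2-TZVP within 0.5 kcal/mol of its barrier at M06-2X/def2-TZVP plus the class's median: for eight of ten or more of the counted steps the allowance was enough. The bare distance between this step's two barriers is 1.2 kcal/mol; adding the median gives 15.6 kcal/mol and leaves 0.2 kcal/mol: within the allowance. This step is one of the 166 steps counted.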